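A forecaster was given the structures and the bonds that change, and it saw no number of the calculation: no energy, no length, no bond order. This discussion therefore keeps that reasoning apart from the computed results, and it begins with what the drawing alone offers. The reaction as drawn is `C/[CH:9]=[CH:6]\[CH:1]=[CH2:5].C/[N:2]=[CH:3]/c1ccoc1>>C[C@@H:9]1[CH:6]=[CH:1][CH2:5][N:2](C)[C@@H:3]1c1ccoc1`. As drawn, from left to right, this step is a hetero-Diels-Alder reaction of a diene with a heterodienophile. Partner A is `[CH2:5]=[CH:1]/[CH:6]=[CH:9]\C`, which bears C1, C5, C6 and C9, and partner B is `C/[N:2]=[CH:3]/c1ccoc1`, which bears N2 and C3.

Read from the drawing, C9 bears a methyl group and stands at one end of the four-carbon chain C9, C6, C1, C5, whose other end is the methylene carbon C5. The chain has its double bonds at C9-C6 and C1-C5, with the single bond C6-C1 between them. In partner B, N2 bears a methyl group, C3 bears the furan ring, and the double bond joins these two atoms. Two bonds form, C9-C3 and C5-N2, and a ring of six atoms closes. As drawn, C9-C6, C1-C5 and C3-N2 each drop to a single bond, and C6-C1 rises to a double bond.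

The forecaster reasoned that partner B would be a weak partner. It thought that no strong acceptor would activate it and that the furan ring would do little to lower its accepting orbital. It expected partner A to behave as a plain hydrocarbon with one methyl donor. The forecaster concluded that neither side would be strongly polarized, and it pictured an unactivated carbon-nitrogen double bond adding to a simple diene. The forecaster reasoned that the methyl on C9 would be forced toward the inside of the reactive shape, and it expected that to add to the cost of reaching the transition state. The forecaster inferred one figure for the barrier from these points. For the forming bonds, the forecaster argued that C9 and C3 would carry the larger orbital lobes, so C9-C3 should be the more advanced and the shorter of the two; it was probably mistaken about the lobe on C9, since a methyl there usually puts the diene's larger HOMO lobe on the far end, C5. It expected C5-N2 to lag, lengthened by the lone pair and the methyl on N2. The forecaster judged that both bonds would still be long and that the diene would be only partly flattened, so the transition state should be central.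

Now the calculation. The exo transition state carries a single imaginary frequency of 429i cm-1. The path has a single stage. Among the frontier orbitals stand the HOMO of partner A at -6.3 eV at B3LYP-D3(BJ)/def2-SVP and the LUMO of partner A at -0.8 eV at B3LYP-D3(BJ)/def2-SVP. Beside these come the HOMO of partner B at -6.3 eV at B3LYP-D3(BJ)/def2-SVP and the LUMO of partner B at -1.0 eV at B3LYP-D3(BJ)/def2-SVP. The two crossings give a gap of 5.3 eV from the HOMO of partner A to the LUMO of partner B at B3LYP-D3(BJ)/def2-SVP and a gap of 5.5 eV from the HOMO of partner B to the LUMO of partner A at B3LYP-D3(BJ)/def2-SVP.

How high is the step? For the energies, what follows is electronic energy at ωB97M-V/def2-TZVP on geometries from B3LYP-D3(BJ)/def2-SVP in the gas phase, with each barrier counted from the separated molecules, wherever nothing else is named. The cost of reaching the saddle point divides between the partners: the electronic distortion energy of partner B at B3LYP-D3(BJ)/def2-SVP in the gas phase, 6.1 kcal/mol, is smaller than that of partner A, 22.3 kcal/mol. The 22.3 kcal/mol of electronic energy to distort partner A, the 6.1 kcal/mol of electronic energy to distort partner B and the electronic interaction energy of -7.0 kcal/mol between them add up to the barrier of 21.4 kcal/mol in electronic energy above the separated molecules at B3LYP-D3(BJ)/def2-SVP in the gas phase. The step itself has a barrier that comes to 29.8 kcal/mol in electronic energy above the separated molecules at ωB97M-V/def2-TZVP//B3LYP-D3(BJ)/def2-SVP in the gas phase. The blind forecast of 27.0 kcal/mol for the barrier in electronic energy above the separated molecules at ωB97M-V/def2-TZVP//B3LYP-D3(BJ)/def2-SVP in the gas phase proved 2.8 kcal/mol too low. Past the saddle point lies a reaction energy that comes to -30.3 kcal/mol in electronic energy between the separate, relaxed molecules of the two sides at ωB97M-V/def2-TZVP//B3LYP-D3(BJ)/def2-SVP in the gas phase.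

The geometry comes next. The optimised structure has a C9-C3 distance of 2.99 Å at the transition state. The forecast of 2.18 Å for C9-C3 proved 0.81 Å too short. The other forming bond appears as a C5-N2 distance of 1.78 Å. The forecast of 2.40 Å for C5-N2 proved 0.62 Å too long. The finished ring has a C9-C3 distance of 1.56 Å at the product end of the path and a C5-N2 distance of 1.46 Å.

The bond orders are of Wiberg's kind, in the IAO basis and the charges are IAO charges, at B3LYP-D3(BJ)/def2-SVP. Within the four-carbon chain, the saddle point has C6-C1 with a bond order of 1.31 at the transition state, C9-C6 with a bond order of 1.63 and C1-C5 with a bond order of 1.32. Partner B contributes C3-N2 with a bond order of 1.50. The forming bonds appear as C9-C3 with a bond order of 0.15 and C5-N2 with a bond order of 0.59. C9-C3 stands at 15% of its change in bond order, and C5-N2 stands at 58% of its change in bond order. The two forming bonds have made 37% of their change in bond order on average. The same structure has a synchronicity of 0.41 at the transition state. Along the path C5-N2 changes before C9-C3, and of the stretching of the two forming bonds in the imaginary mode, C5-N2 makes up 93%. On the place of the saddle point along the path, the blind forecast that the transition state would be central does not hold: the transition state is early.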